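`O=[C:7]=[CH:2]/[CH:8]=[C:5](/c1ccccc1)[CH:1]=[CH2:9]`

Reading the chain from one end: the oxygen sits on C7, the central carbon of the ketene unit, and C7 is double-bonded to C2, which carries one hydrogen. C2 is joined to C8, and C8 is double-bonded to C5. C5 bears the phenyl group and also the vinyl arm, where C1 is double-bonded to C9, a methylene end. The two ends of the chain are C7, with its oxygen and no hydrogen, and C9, with two hydrogens. The phenyl group stands on neither end.

The step as drawn: `O=[C:7]=[CH:2]/[CH:8]=[C:5](/c1ccccc1)[CH:1]=[CH2:9]>>O=[C:7]1[CH2:9][CH:1]=[C:5](c2ccccc2)[CH:8]=[CH:2]1`

The step drawn here, read from left to right, is a six-electron ring closure of a dienylketene to a cyclohexa-2,4-dienone.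

On the right-hand side, the new bond is C7-C9, and the product is a six-membered ring running C7, C9, C1, C5, C8, C2. C2-C8 rises to a double bond, and C5-C1 rises to a double bond. C7-C2 drops to a single bond, C8-C5 drops to a single bond, and C1-C9 drops to a single bond. The oxygen stays on C7, and C9 is now a ring methylene.

The saddle point and the minima on both sides were optimised at B3LYP-D3(BJ)/def2-SVP, in gas phase. B3LYP/def2-SVP and B3LYP-D3(BJ)/6-31G(d) are single points on those geometries.

Open questions for this one saddle point: how high is the barrier? How far does the number shift from level to level, and which way? What is the energy between the two ends of the path?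

Barriers are counted from the minimum at the reactant end of the path; unless something else is named they are given in electronic energy, in the gas phase, at B3LYP-D3(BJ)/def2-SVP.

Shifts go down in these notes ahead of the barriers. Start with the level whose basis set stays put, B3LYP/def2-SVP.

In electronic energy in the gas phase, the change from B3LYP-D3(BJ)/def2-SVP to B3LYP/def2-SVP//B3LYP-D3(BJ)/def2-SVP moves the barrier, counted from the minimum at the reactant end of the path, by 0.5 kcal/mol, which counts as about the same.

Next comes the level with the other basis set, B3LYP-D3(BJ)/6-31G(d).

In electronic energy in the gas phase, the change from B3LYP-D3(BJ)/def2-SVP to B3LYP-D3(BJ)/6-31G(d)//B3LYP-D3(BJ)/def2-SVP moves the barrier, counted from the minimum at the reactant end of the path, by 0.4 kcal/mol, which counts as about the same.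

Now the barriers themselves, beginning with the level of the geometries and keeping the same order for the single points. The step has a barrier of 6.7 kcal/mol in electronic energy above the minimum at the reactant end of the path at B3LYP-D3(BJ)/def2-SVP in the gas phase. The first single point comes to a barrier of 7.2 kcal/mol in electronic energy above the minimum at the reactant end of the path at B3LYP/def2-SVP//B3LYP-D3(BJ)/def2-SVP in the gas phase. The second single point comes to a barrier of 6.3 kcal/mol in electronic energy above the minimum at the reactant end of the path at B3LYP-D3(BJ)/6-31G(d)//B3LYP-D3(BJ)/def2-SVP in the gas phase.

Now the reaction energies, in the same order of levels. The step carries a -28.6 kcal/mol reaction energy in electronic energy between the minima at the two ends of the path at B3LYP-D3(BJ)/def2-SVP in the gas phase. The first single point has a -28.6 kcal/mol reaction energy in electronic energy between the minima at the two ends of the path at B3LYP/def2-SVP//B3LYP-D3(BJ)/def2-SVP in the gas phase. The second single point has a -29.8 kcal/mol reaction energy in electronic energy between the minima at the two ends of the path at B3LYP-D3(BJ)/6-31G(d)//B3LYP-D3(BJ)/def2-SVP in the gas phase.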